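What the forecaster could see was the pair of drawn structures, the list of bonds that change, and the method to be applied; what it could not see was any energy, distance or bond order. The reactant `C1=C[CH2:7][O:3][CH2:1]CC1` is a seven-membered cyclic ether with one ring double bond. O3 lies between C1 and C7, and each of these two carbons bears a hydrogen that takes part, H1 on C1 and H7 on C7. In the drawn products `C1=CCC[CH:1]=[O+:3][CH-:7]1` and `[H][H]`, C7-H7 breaks, C1-H1 breaks, and H1-H7 forms. C1-O3 rises to a double bond in the drawing, O3 takes a formal positive charge and C7 a formal negative one. C7 is also the carbon next to the ring double bond.

From this the forecaster reasoned that two strong bonds to hydrogen would be given up for a single bond between the hydrogens. It thought that the return on the ring side would be only a formal double bond in a charge-separated product. The forecaster concluded that the product should lie high above the reactant, and that the transition state should therefore be high in energy and late. It expected only limited help from the allylic position of C7 and from the lone pairs on O3. The forecaster assumed that the flexible ring would let the two hydrogens approach each other at little cost. Both breaking bonds were expected to be strongly stretched at the transition state, and C7-H7 was expected to be the longer because its carbon was thought to be better prepared to carry charge.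

The geometry comes first. At the start of the computed path the molecule has a C7-H7 distance of 1.11 Å at the reactant end of the path and a C1-H1 distance of 1.11 Å. The optimised saddle point, identified by a single imaginary frequency of 694i cm-1, shows a C7-H7 distance of 1.86 Å at the transition state. The forecast of 1.62 Å for C7-H7 came out 0.24 Å too short. On the other side of O3 the calculation finds a C1-H1 distance of 1.74 Å. For this second bond, the forecast of 1.52 Å for C1-H1 came out 0.22 Å too short. The two hydrogens stand at an H1-H7 distance of 0.88 Å, to be set beside an H1-H7 distance of 0.76 Å at the product end of the path.

How far each bond has come is a matter of bond orders, and here charges are IAO charges and bond orders are Wiberg bond orders in the IAO basis, at B3LYP-D3(BJ)/def2-SVP. By this count C7-H7 has covered 76% of the way to its product bond order at the transition state, and C1-H1 has covered 72% of the way to its product bond order. For the new bond, H1-H7 has covered 70% of the way to its product bond order. The average is also available: the three forming and breaking bonds have made 73% of their change in bond order on average. As to where the saddle point lies along the path, the blind forecast that the transition state would be late holds: the transition state is late.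

The energy remains. A word on convention is needed: barriers are counted from the minimum at the reactant end of the path; unless something else is named they are given in electronic energy, in the gas phase, at M06-2X/def2-TZVP//B3LYP-D3(BJ)/def2-SVP. The two ends of the path are separated by a 68.9 kcal/mol reaction energy in electronic energy between the minima at the two ends of the path at M06-2X/def2-TZVP//B3LYP-D3(BJ)/def2-SVP in the gas phase. The climb to the saddle point is a barrier in electronic energy above the minimum at the reactant end of the path at M06-2X/def2-TZVP//B3LYP-D3(BJ)/def2-SVP in the gas phase that comes to 80.4 kcal/mol. Against that figure, the blind forecast of 98.0 kcal/mol for the barrier in electronic energy above the minimum at the reactant end of the path at M06-2X/def2-TZVP//B3LYP-D3(BJ)/def2-SVP in the gas phase came out 17.6 kcal/mol too high.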